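Look at the first reaction as drawn: `FC(F)(F)/[CH:5]=[CH:8]/[CH:4]=[CH2:6].FC(F)[CH:2]=[O:9]>>FC(F)[C@H:2]1[CH2:6][CH:4]=[CH:8][C@@H:5](C(F)(F)F)[O:9]1`. What sits on the reacting atoms? The aldehyde carbon C2 carries a difluoromethyl group, C5 at one end of the diene carries a trifluoromethyl group, and C6 at the other end is a bare methylene. Two bonds must form, C6-C2 and C5-O9, and a ring of six atoms closes.

Now make one change, and only one: `c1coc(/[CH:5]=[CH:8]/[CH:4]=[CH2:6])c1.FC(F)[CH:2]=[O:9]>>FC(F)[C@@H:2]1[CH2:6][CH:4]=[CH:8][C@H:5](c2ccco2)[O:9]1`. The trifluoromethyl group on C5 gives way to a 2-furyl group, so the change sits directly on an atom that gains a bond.

What would you expect from the structures alone? The forecaster reasoned that the 2-furyl group would conjugate with the diene and raise its donor orbital. It reasoned that the trifluoromethyl group would pull density out of the diene and deactivate C5. The forecaster concluded that the 2-furyl member would have the lower barrier, and it guessed a figure for the gap between the two.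

Unless the sentence names something else, read every energy as electronic energy at ωB97M-V/def2-TZVP on geometries from B3LYP-D3(BJ)/def2-SVP in the gas phase and every barrier as measured from the separated molecules. The blind forecast that the 2-furyl member would have the lower barrier holds: the barrier in electronic energy above the separated molecules at ωB97M-V/def2-TZVP//B3LYP-D3(BJ)/def2-SVP in the gas phase for the 2-furyl member, 16.9 kcal/mol, is lower than that for the trifluoromethyl member, 21.3 kcal/mol. Turning to the size of the gap, the blind forecast of 7.5 kcal/mol for the gap by which the 2-furyl member would lie below the other, both barriers taken in electronic energy above the separated molecules at ωB97M-V/def2-TZVP//B3LYP-D3(BJ)/def2-SVP in the gas phase, came out 3.1 kcal/mol too large. As one difference between the members, the barrier in electronic energy above the separated molecules at ωB97M-V/def2-TZVP//B3LYP-D3(BJ)/def2-SVP in the gas phase of the trifluoromethyl member lies 4.4 kcal/mol above that of the 2-furyl member.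

Now open up each transition state. Charges are IAO charges and bond orders are Wiberg bond orders in the IAO basis, at B3LYP-D3(BJ)/def2-SVP. Which bond should you ask about, with the change sitting on C5? C5-O9, the bond that closes on that carbon. C5-O9 at the transition state of the trifluoromethyl member, 2.10 Å, is shorter than that bond at the transition state of the 2-furyl member, 2.30 Å. And at the other end of the diene? C6-C2 at the transition state of the 2-furyl member, 1.90 Å, is shorter than that bond at the transition state of the trifluoromethyl member, 2.00 Å. Which of the two bonds has come further in each member? C6-C2 is further along than C5-O9 at the transition state of the 2-furyl member, and C6-C2 is further along than C5-O9 at the transition state of the trifluoromethyl member. Where on the path do these saddle points stand? The transition state is early in both members.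

What charge sits on the oxygen? The charge on O9 at the transition state of the trifluoromethyl member, -0.44 e, is more positive than that at the transition state of the 2-furyl member, -0.49 e. Turning to the three carbons, the two members are about the same in the charge on C6, the charge on C5 and the charge on C2, all at the transition state. Where does the step end? The reaction energy in electronic energy between the separate, relaxed molecules of the two sides at ωB97M-V/def2-TZVP//B3LYP-D3(BJ)/def2-SVP in the gas phase for the 2-furyl member, -28.9 kcal/mol, is higher than that for the trifluoromethyl member, -33.5 kcal/mol.

Does the C5-O9 distance at the transition state go along with the barrier here?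

In this pair the lower barrier in electronic energy above the separated molecules at ωB97M-V/def2-TZVP//B3LYP-D3(BJ)/def2-SVP in the gas phase goes with the longer C5-O9 distance at the transition state.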